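`C/[CH:9]=[N:1]/N.O=[CH:6][NH:8]O`

C9-N8 forms, N1-C6 forms and N8-C6 breaks. The reaction is `C/[CH:9]=[N:1]/N.O=[CH:6][NH:8]O>>C[CH:9]([N:1](N)[CH:6]=O)[NH:8]O`. What changes in this step is this: two carbon-nitrogen bonds form, a carbon-nitrogen bond breaks and a carbon-nitrogen double bond becomes a single bond; the class of this step holds steps that start from two molecules, taken from a public data set and computed anew, that share one pattern of such changes with it. The class takes in which changing bonds share an atom and leaves out all else in a structure; in size the members go up to 10 non-hydrogen atoms.

What are the two molecules? The hydrazone of acetaldehyde, `C/[CH:9]=[N:1]/N`, has a methyl group and one hydrogen on C9, a double bond from C9 to N1, and an amino group on N1. The other molecule, `O=[CH:6][NH:8]O`, is a formamide with a hydroxyl group on its nitrogen: C6 bears the carbonyl oxygen and one hydrogen and is singly bonded to N8, and N8 bears the hydroxyl group and one hydrogen.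

Which atoms react? Four of them, two from each molecule: C9 and N1 of the hydrazone, C6 and N8 of the formamide.

What else changes between them? C9-N1 drops to a single bond. At the saddle point the reacting atoms form a ring of four atoms.

What is new in the product? In `C[CH:9]([N:1](N)[CH:6]=O)[NH:8]O`, C9 bears both N1 and N8, and N1 bears the formyl group of C6 as well as its amino group.

The two barriers are taken from the separated molecules; one level serves throughout, B3LYP-D3(BJ)/def2-SVP in the gas phase, for geometries and harmonic frequencies too; in this class two molecules meet at the saddle point. Zero-point energy is what a molecule's vibrations keep at absolute zero; a barrier takes in its change from starting point to saddle point. For this step the calculation gives 41.2 kcal/mol in electronic energy and 42.7 kcal/mol with zero-point energy: its correction is +1.5 kcal/mol. In the 102 steps counted for this class the median correction is +1.2 kcal/mol, four in five from +0.1 kcal/mol to +1.9 kcal/mol; this step's correction lies inside that range. For a further step of the class: its electronic barrier plus 1.2 kcal/mol, margin 1.1 kcal/mol: enough in at least four of five counted steps. This step's own sum, 42.4 kcal/mol, misses the computed 42.7 kcal/mol by 0.3 kcal/mol: inside the margin.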